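`C[c:11]1[n:9][n:3][cH:1][n:2][n:5]1.c1ccc(C[CH:10]=[CH2:4])cc1`

C11 of `C[c:11]1[n:9][n:3][cH:1][n:2][n:5]1` carries a methyl group, and C1 across the ring carries a hydrogen. The ring has six members, four of them nitrogen. N5 and N9 flank C11, while N2 and N3 flank C1. In `[CH2:4]=[CH:10]Cc1ccccc1`, C10 bears a benzyl group and C4 is a bare methylene end.

What happens between them? The step is drawn as `C[c:11]1[n:9][n:3][cH:1][n:2][n:5]1.c1ccc(C[CH:10]=[CH2:4])cc1>>C[C@@:11]12[N:9]=[N:3][C@@H:1]([N:2]=[N:5]1)[C@@H:10](Cc1ccccc1)[CH2:4]2`

As drawn, from left to right, this step is a Diels-Alder reaction of an azine with an alkene or allene.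

Two bonds form, C11-C4 and C1-C10. C4-C10 drops to a single bond. N5-N2 rises to a double bond, and so does N9-N3.

How hard should this be? The forecaster reasoned that the methyl group on C11 would make the ring marginally less eager to react. It reasoned that the benzyl group on C10 was only a weak donor through a saturated carbon. The alkene should then behave as an unactivated one.

How far downhill should it go? The forecaster reasoned that trading two pi bonds for two sigma bonds should favour the product. It expected the loss of the delocalised ring to give back part of that gain. It also expected the bicyclic product to gain less than an ordinary carbocyclic ring closure would.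

So what is the barrier? The setting, unless another is named: electronic energy, ωB97M-V/def2-TZVP//B3LYP-D3(BJ)/def2-SVP, the gas phase, with a barrier measured from the separated molecules. The calculation finds an 11.8 kcal/mol barrier above the separated molecules, in electronic energy at ωB97M-V/def2-TZVP//B3LYP-D3(BJ)/def2-SVP in the gas phase. Concerning the climb, the blind forecast of 21.0 kcal/mol for the barrier in electronic energy above the separated molecules at ωB97M-V/def2-TZVP//B3LYP-D3(BJ)/def2-SVP in the gas phase was 9.2 kcal/mol too high.

Does the kind of energy change that number? Zero-point energy comes first, and the step shows a 13.9 kcal/mol barrier above the separated molecules, in electronic energy with zero-point energy at ωB97M-V/def2-TZVP//B3LYP-D3(BJ)/def2-SVP in the gas phase. Next stands a 12.8 kcal/mol barrier above the separated molecules, in enthalpy at ωB97M-V/def2-TZVP//B3LYP-D3(BJ)/def2-SVP in the gas phase. Free energy brings a 29.3 kcal/mol barrier above the separated molecules, in free energy (harmonic, 1 atm) at ωB97M-V/def2-TZVP//B3LYP-D3(BJ)/def2-SVP in the gas phase. The other standard state brings a 27.4 kcal/mol barrier above the separated molecules, in free energy (harmonic, 1 M) at ωB97M-V/def2-TZVP//B3LYP-D3(BJ)/def2-SVP in the gas phase.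

The treatment of low modes after Grimme gives each vibration an entropy between that of a harmonic oscillator and that of a free rotor, nearer the rotor the softer the vibration, while zero-point energy and enthalpy stay harmonic. Treated this way, the step has a 29.1 kcal/mol barrier above the separated molecules, in free energy (low modes after Grimme, 1 atm) at ωB97M-V/def2-TZVP//B3LYP-D3(BJ)/def2-SVP in the gas phase. The matching value for the other standard state is a 27.2 kcal/mol barrier above the separated molecules, in free energy (low modes after Grimme, 1 M) at ωB97M-V/def2-TZVP//B3LYP-D3(BJ)/def2-SVP in the gas phase.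

What does the method do to the barrier? Keeping the structures of the saddle point and of the minima on both sides as B3LYP-D3(BJ)/def2-SVP gave them, the barrier in electronic energy above the separated molecules in the gas phase is 7.4 kcal/mol at B3LYP-D3(BJ)/def2-SVP, 17.1 kcal/mol at B3LYP/6-31G(d), 11.3 kcal/mol at B3LYP-D3(BJ)/def2-TZVP, 10.4 kcal/mol at ωB97X-D/def2-SVP and 11.8 kcal/mol at ωB97M-V/def2-TZVP. Turning to the basis set, set against B3LYP-D3(BJ)/def2-SVP, B3LYP-D3(BJ)/def2-TZVP//B3LYP-D3(BJ)/def2-SVP raises the barrier, counted from the separated molecules, by 3.9 kcal/mol; both barriers are in electronic energy in the gas phase. Turning to the functional, set against B3LYP-D3(BJ)/def2-SVP, ωB97X-D/def2-SVP//B3LYP-D3(BJ)/def2-SVP raises the barrier, counted from the separated molecules, by 3.0 kcal/mol; both barriers are in electronic energy in the gas phase. Third comes the remaining comparison: set against B3LYP-D3(BJ)/def2-SVP, B3LYP/6-31G(d)//B3LYP-D3(BJ)/def2-SVP raises the barrier, counted from the separated molecules, by 9.7 kcal/mol; both barriers are in electronic energy in the gas phase.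

Where does the step lead? The geometry's own level has a reaction energy that comes to -16.7 kcal/mol between the minima at the two ends of the path, in electronic energy at B3LYP-D3(BJ)/def2-SVP in the gas phase. The home level has a reaction energy that comes to -21.3 kcal/mol between the minima at the two ends of the path, in electronic energy at ωB97M-V/def2-TZVP//B3LYP-D3(BJ)/def2-SVP in the gas phase. The separated molecules give a reaction energy that comes to -27.8 kcal/mol between the separate, relaxed molecules of the two sides, in electronic energy at ωB97M-V/def2-TZVP//B3LYP-D3(BJ)/def2-SVP in the gas phase. The blind forecast of -17.0 kcal/mol for the reaction energy in electronic energy between the separate, relaxed molecules of the two sides at ωB97M-V/def2-TZVP//B3LYP-D3(BJ)/def2-SVP in the gas phase was 10.8 kcal/mol too high.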